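Let us begin with what the forecaster could see, and what not. It had the two drawn structures, the list of bonds that change, and the name of the method and the medium. It had no energy, no length, no bond order. You are in the same position for the next few minutes, so look at the drawing with me: `C=[CH:6][C:5](C)(N[CH:8]=[O:9])[OH:3]>>C=[CH:6][CH:8](N[C:5](C)=[O:3])[OH:9]`.

What can you read off it? In the reactant `C=[CH:6][C:5](C)([OH:3])N[CH:8]=[O:9]`, C5 carries a methyl group, the hydroxyl group made of O3 and H3, the vinyl carbon C6 and the nitrogen. The nitrogen carries the formyl group, C8 with its oxygen O9. In the product `C=[CH:6][CH:8]([OH:9])N[C:5](C)=[O:3]`, the vinyl group sits on C8 and the former H3 sits on O9. So C8-C6 forms and C5-C6 breaks. O9-H3 forms and O3-H3 breaks. C5-O3 rises to a double bond, and C8-O9 drops to a single bond. The reacting atoms make a ring of six at the saddle point.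

How did the forecaster reason from there? The forecaster pictured both events, the shift of the vinyl carbon and the transfer of the proton, inside one cyclic transition state. It thought the proton transfer would be cheap. The forecaster judged the carbon shift to be the costly part, and it expected the amide unit to bend out of conjugation there. It reasoned that a vinyl group should migrate more readily than a saturated alkyl group, since its pi system could interact with both carbons. The forecaster concluded that the barrier would stand above those common for pericyclic reactions. It expected a small driving force. From a high barrier and a small driving force the forecaster inferred that the transition state should be central. The migrating carbon was expected at a stretched distance from C8, and the proton was expected to be pulled away from O3 toward the middle between the two oxygens.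

Now the calculation, and the geometry comes before anything else. Where do the four bonds stand? The saddle point has C8-C6 at 1.80 Å and O9-H3 at 1.59 Å and C5-C6 at 2.01 Å and O3-H3 at 1.03 Å at the transition state. To ask how far each bond has changed you need a definition: by bond order is meant the Wiberg bond order in the IAO basis, by charge the IAO charge, at B3LYP-D3(BJ)/def2-SVP on the data set's geometries. For the carbon pair, the calculation gives a C8-C6 bond order of 0.58 at the transition state and a C5-C6 bond order of 0.40. For the proton pair, it gives an O3-H3 bond order of 0.66 and an O9-H3 bond order of 0.19. On the new carbon bond and the new bond to hydrogen: C8-C6 is further along than O9-H3 at the transition state. On the two bonds that break: at the transition state, O3-H3 is less advanced than C5-C6. Over all four, the four forming and breaking bonds have made 39% of their change in bond order on average at the transition state, and the calculation gives a synchronicity of 0.67 at the transition state.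

How high is it? A convention is needed here: unless something else is named, an energy here is an electronic energy at B3LYP-D3/TZVP in the gas phase, and a barrier is counted from the reactant as the data set optimised it on its own. The RGD1 data set reports no path followed from this saddle point at a DFT level; it assigned the saddle point to this reaction with a trained classifier; the energies, at B3LYP-D3/TZVP, are the set's own, and the bond orders and charges are ours, at B3LYP-D3(BJ)/def2-SVP on the set's geometries. The calculation gives a barrier in electronic energy at B3LYP-D3/TZVP in the gas phase (above the reactant as the data set optimised it on its own) that comes to 72.8 kcal/mol. Between the two sides it gives a reaction energy of -3.2 kcal/mol in electronic energy at B3LYP-D3/TZVP in the gas phase (between the molecules of the two sides, each as the data set optimised it on its own). For the way back it gives a reverse barrier of 76.1 kcal/mol in electronic energy at B3LYP-D3/TZVP in the gas phase (above the product as the data set optimised it on its own).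

Now go through the items one at a time. On the barrier: the blind forecast of 52.0 kcal/mol for the barrier in electronic energy at B3LYP-D3/TZVP in the gas phase (above the reactant as the data set optimised it on its own) was 20.8 kcal/mol too low. On the position of the saddle point: the blind forecast that the transition state would be central does not hold: the saddle point is early. On the new carbon-carbon bond: the blind forecast of 2.10 Å for C8-C6 at the transition state was 0.30 Å too long. On the hydroxyl bond: the forecast of 1.20 Å for O3-H3 was 0.17 Å too long.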